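Before any number, what does the drawing itself commit us to? The step is `CC(C)[N+:3](=[CH2:1])[CH-:4]/[CH:6]=[C:10](/C)[CH3:9]>>CC(C)[N:3]([CH3:1])/[CH:4]=[CH:6]\[C:10](C)=[CH2:9]`. On the left, N3 bears an isopropyl group, a formal positive charge and a double bond to the methylene carbon C1, and its neighbour C4 bears a formal negative charge. C4 is joined to C6, C6 is double-bonded to C10, and C10 carries two methyl groups, one of them C9, which holds H9. On the right, C1 has become a methyl group on N3 and C9 a methylene end. The step drawn here, read from left to right, is a [1,6] shift of hydrogen from a methyl group, cis to the dipole on the far carbon of the vinyl group, to the methylene end of a vinyl azomethine ylide, giving an N-methyl-1-aminodiene. H9-C1 forms and H9-C9 breaks. C9-C10 rises to a double bond and C6-C4 rises to a double bond, while C10-C6 drops to a single bond and N3-C1 drops to a single bond.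

The drawing stops there. How high is the saddle point between these two structures? And when one number is quoted for it, what exactly has been counted?

A sceptic wants the convention stated before any value: unless something else is named, an energy here is an electronic energy at ωB97M-V/def2-TZVP on geometries from B3LYP-D3(BJ)/def2-SVP in the gas phase and a barrier is counted from the reactant at its lowest located minimum. On that footing the calculation finds a barrier of 9.3 kcal/mol at ωB97M-V/def2-TZVP//B3LYP-D3(BJ)/def2-SVP in the gas phase, in electronic energy, above the reactant at its lowest located minimum. Is the bare electronic figure all there is to count? Adding zero-point energy gives a barrier of 7.5 kcal/mol at ωB97M-V/def2-TZVP//B3LYP-D3(BJ)/def2-SVP in the gas phase, in electronic energy with zero-point energy, above the reactant at its lowest located minimum. The next kind of energy to ask about is enthalpy, which stands at a barrier of 6.6 kcal/mol at ωB97M-V/def2-TZVP//B3LYP-D3(BJ)/def2-SVP in the gas phase, in enthalpy, above the reactant at its lowest located minimum. Free energy comes next, and the harmonic treatment gives a barrier of 8.8 kcal/mol at ωB97M-V/def2-TZVP//B3LYP-D3(BJ)/def2-SVP in the gas phase, in free energy (harmonic, 1 atm), above the reactant at its lowest located minimum. Treating the low modes after Grimme gives a barrier of 8.5 kcal/mol at ωB97M-V/def2-TZVP//B3LYP-D3(BJ)/def2-SVP in the gas phase, in free energy (low modes after Grimme, 1 atm), above the reactant at its lowest located minimum. What reference lies behind a free energy? The standard state of a dissolved species is the reference concentration at which its free energy is quoted. On the concentration scale, the harmonic treatment gives a barrier of 8.8 kcal/mol at ωB97M-V/def2-TZVP//B3LYP-D3(BJ)/def2-SVP in the gas phase, in free energy (harmonic, 1 M), above the reactant at its lowest located minimum. The low-mode treatment on the same scale gives a barrier of 8.5 kcal/mol at ωB97M-V/def2-TZVP//B3LYP-D3(BJ)/def2-SVP in the gas phase, in free energy (low modes after Grimme, 1 M), above the reactant at its lowest located minimum.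

What happens to the electronic figure when functional and basis change on the same geometries? One set of structures, the saddle point and the minima on both sides as optimised at B3LYP-D3(BJ)/def2-SVP, gives a barrier in electronic energy above the reactant at its lowest located minimum in the gas phase of 7.0 kcal/mol at B3LYP-D3(BJ)/def2-SVP, 7.9 kcal/mol at ωB97X-D/6-311+G(d,p), 6.1 kcal/mol at ωB97X-D/def2-SVP, 8.7 kcal/mol at ωB97X-D/def2-TZVP and 9.3 kcal/mol at ωB97M-V/def2-TZVP. Each of these can be set against the level that made the geometries. Taking them in turn, in electronic energy in the gas phase, the change from B3LYP-D3(BJ)/def2-SVP to ωB97X-D/def2-SVP//B3LYP-D3(BJ)/def2-SVP moves the barrier, counted from the reactant at its lowest located minimum, by 0.9 kcal/mol: the two values count as about the same. Next, in electronic energy in the gas phase, the change from B3LYP-D3(BJ)/def2-SVP to ωB97X-D/6-311+G(d,p)//B3LYP-D3(BJ)/def2-SVP moves the barrier, counted from the reactant at its lowest located minimum, by 0.9 kcal/mol: the two values count as about the same. Then, in electronic energy in the gas phase, the change from B3LYP-D3(BJ)/def2-SVP to ωB97X-D/def2-TZVP//B3LYP-D3(BJ)/def2-SVP raises the barrier, counted from the reactant at its lowest located minimum, by 1.7 kcal/mol.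

And the surroundings: does a continuum around the molecule touch the number? For one solvent, at B3LYP-D3(BJ)/def2-SVP, in electronic energy, a conductor-like polarizable continuum model of toluene in place of the gas phase moves the barrier, counted from the reactant at its lowest located minimum, by 0.4 kcal/mol: the two values count as about the same, and at B3LYP-D3(BJ)/def2-SVP, in electronic energy, the SMD (solvation model based on density) continuum model of toluene in place of the gas phase moves the barrier, counted from the reactant at its lowest located minimum, by 0.2 kcal/mol: the two values count as about the same. For the other, at B3LYP-D3(BJ)/def2-SVP, in electronic energy, a conductor-like polarizable continuum model of acetonitrile in place of the gas phase moves the barrier, counted from the reactant at its lowest located minimum, by 0.7 kcal/mol: the two values count as about the same, and at B3LYP-D3(BJ)/def2-SVP, in electronic energy, the SMD (solvation model based on density) continuum model of acetonitrile in place of the gas phase moves the barrier, counted from the reactant at its lowest located minimum, by 0.6 kcal/mol: the two values count as about the same.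

Where does the step lead? The path ends with a -25.2 kcal/mol reaction energy at ωB97M-V/def2-TZVP//B3LYP-D3(BJ)/def2-SVP in the gas phase, in electronic energy, between the minima at the two ends of the path. The geometry level gives a -21.2 kcal/mol reaction energy at B3LYP-D3(BJ)/def2-SVP in the gas phase, in electronic energy, between the minima at the two ends of the path.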